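`Fc1ccccc1[S@@:7](=[O:2])[S:9][CH:8]1CCCC1`

The sulfur S7 carries a fluorophenyl ring, the oxygen O2 and the sulfur S9. S9 is joined to C8, a carbon of a cyclopentane ring, and C8 bears H8. The step as drawn is `Fc1ccccc1[S@@:7](=[O:2])[S:9][CH:8]1CCCC1>>Fc1ccccc1[S:7][OH:2].C1CC[C:8](=[S:9])C1`.

As drawn, from left to right, this step is a syn elimination of a thiosulfinate over five centres, giving a thiocarbonyl compound and a sulfenic acid.

Which bonds change? H8-O2 forms, H8-C8 breaks and S9-S7 breaks. As drawn, C8-S9 rises to a double bond and S7-O2 drops to a single bond. The reacting atoms form a ring of five atoms at the transition state.

What should all this cost? The forecaster reasoned that the long and weak sulfur-sulfur bond would make the heavy-atom motion cheap. It reasoned that the cyclopentane ring could easily place H8 syn to O2. The forecaster expected the fluorophenyl group to make O2 a somewhat weaker base and to raise the cost of the proton transfer slightly. The forecaster inferred its barrier from these points. For the whole step, one would expect the strong oxygen-hydrogen bond to roughly repay the carbon-hydrogen bond. The weak carbon-sulfur pi bond should roughly repay the weak sulfur-sulfur bond. The forecaster expected the products to lie slightly above the reactant, since the thiocarbonyl product should be no particularly stable compound.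

How high is the barrier? Unless the sentence names something else, read every energy as electronic energy at ωB97M-V/def2-TZVP on geometries from B3LYP-D3(BJ)/def2-SVP in the gas phase and every barrier as measured from the reactant at its lowest located minimum. The calculation gives a barrier of 28.3 kcal/mol above the reactant at its lowest located minimum, in electronic energy at ωB97M-V/def2-TZVP//B3LYP-D3(BJ)/def2-SVP in the gas phase. On the height of this climb, the blind forecast of 28.0 kcal/mol for the barrier in electronic energy above the reactant at its lowest located minimum at ωB97M-V/def2-TZVP//B3LYP-D3(BJ)/def2-SVP in the gas phase came out 0.3 kcal/mol too low, which counts as a hit.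

What happens when the bare electronic energy gives way to other kinds of energy? First comes a barrier of 24.5 kcal/mol above the reactant at its lowest located minimum, in electronic energy with zero-point energy at ωB97M-V/def2-TZVP//B3LYP-D3(BJ)/def2-SVP in the gas phase. Enthalpy follows with a barrier of 24.2 kcal/mol above the reactant at its lowest located minimum, in enthalpy at ωB97M-V/def2-TZVP//B3LYP-D3(BJ)/def2-SVP in the gas phase. Free energy comes next, with a barrier of 25.2 kcal/mol above the reactant at its lowest located minimum, in free energy (harmonic, 1 atm) at ωB97M-V/def2-TZVP//B3LYP-D3(BJ)/def2-SVP in the gas phase. A different treatment of the low modes gives a barrier of 25.0 kcal/mol above the reactant at its lowest located minimum, in free energy (low modes after Grimme, 1 atm) at ωB97M-V/def2-TZVP//B3LYP-D3(BJ)/def2-SVP in the gas phase.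

The standard state of a free energy for dissolved species is the reference concentration at which each species is counted. With a concentration as the standard state, the calculation has a barrier of 25.2 kcal/mol above the reactant at its lowest located minimum, in free energy (harmonic, 1 M) at ωB97M-V/def2-TZVP//B3LYP-D3(BJ)/def2-SVP in the gas phase. The matching entry for the other treatment of the low modes is a barrier of 25.0 kcal/mol above the reactant at its lowest located minimum, in free energy (low modes after Grimme, 1 M) at ωB97M-V/def2-TZVP//B3LYP-D3(BJ)/def2-SVP in the gas phase.

What do other levels make of the same geometries? The barrier in electronic energy above the reactant at its lowest located minimum in the gas phase, always with the saddle point and the minima on both sides as optimised at B3LYP-D3(BJ)/def2-SVP, comes to 15.7 kcal/mol at B3LYP-D3(BJ)/def2-SVP, 18.5 kcal/mol at B3LYP/6-31G(d), 23.9 kcal/mol at B3LYP-D3(BJ)/def2-TZVP, 20.5 kcal/mol at M06-2X/6-311+G(d,p) and 28.3 kcal/mol at ωB97M-V/def2-TZVP. Taking them one at a time, in electronic energy in the gas phase, the change from B3LYP-D3(BJ)/def2-SVP to B3LYP/6-31G(d)//B3LYP-D3(BJ)/def2-SVP raises the barrier, counted from the reactant at its lowest located minimum, by 2.8 kcal/mol. Next, in electronic energy in the gas phase, the change from B3LYP-D3(BJ)/def2-SVP to B3LYP-D3(BJ)/def2-TZVP//B3LYP-D3(BJ)/def2-SVP raises the barrier, counted from the reactant at its lowest located minimum, by 8.2 kcal/mol. Finally, in electronic energy in the gas phase, the change from B3LYP-D3(BJ)/def2-SVP to M06-2X/6-311+G(d,p)//B3LYP-D3(BJ)/def2-SVP raises the barrier, counted from the reactant at its lowest located minimum, by 4.8 kcal/mol.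

What does a surrounding medium do? Going from the gas phase to the SMD (solvation model based on density) continuum model of acetonitrile at B3LYP-D3(BJ)/def2-SVP, in electronic energy, moves the barrier, counted from the reactant at its lowest located minimum, by 0.5 kcal/mol: the two values count as about the same. Next, going from the gas phase to a conductor-like polarizable continuum model of toluene at B3LYP-D3(BJ)/def2-SVP, in electronic energy, moves the barrier, counted from the reactant at its lowest located minimum, by 0.6 kcal/mol: the two values count as about the same. Finally, going from the gas phase to the SMD (solvation model based on density) continuum model of toluene at B3LYP-D3(BJ)/def2-SVP, in electronic energy, moves the barrier, counted from the reactant at its lowest located minimum, by 0.1 kcal/mol: the two values count as about the same.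

Where does the step lead? The geometry's own level has a reaction energy that comes to -5.3 kcal/mol between the minima at the two ends of the path, in electronic energy at B3LYP-D3(BJ)/def2-SVP in the gas phase. The path ends with a reaction energy that comes to 4.4 kcal/mol between the minima at the two ends of the path, in electronic energy at ωB97M-V/def2-TZVP//B3LYP-D3(BJ)/def2-SVP in the gas phase. The products stand at a reaction energy that comes to 14.1 kcal/mol between the separate, relaxed molecules of the two sides, in electronic energy at ωB97M-V/def2-TZVP//B3LYP-D3(BJ)/def2-SVP in the gas phase. The blind forecast of 8.0 kcal/mol for the reaction energy in electronic energy between the separate, relaxed molecules of the two sides at ωB97M-V/def2-TZVP//B3LYP-D3(BJ)/def2-SVP in the gas phase came out 6.1 kcal/mol too low.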